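`[CH:5]#[N+:8][NH-:7].C/[CH:4]=[CH:1]\OC(F)(F)F`

The single change sits on C1: the trifluoromethoxy member has `C/[CH:4]=[CH:1]\OC(F)(F)F` as its alkene, and the cyanomethyl member has `C/[CH:4]=[CH:1]\CC#N`. In the first, C1 carries an oxygen, with three fluorine atoms on the carbon beyond it. In the second, C1 carries a methylene carbon, with the cyano group beyond it. The methyl group on C4 and the other reactant, `C#[N+][NH-]`, stay the same.

What happens to these molecules? The trifluoromethoxy member is drawn as `[CH:5]#[N+:8][NH-:7].C/[CH:4]=[CH:1]\OC(F)(F)F>>C[C@@H:4]1[CH:5]=[N:8][NH:7][C@@H:1]1OC(F)(F)F`, and the cyanomethyl member as `[CH:5]#[N+:8][NH-:7].C/[CH:4]=[CH:1]\CC#N>>C[C@@H:4]1[CH:5]=[N:8][NH:7][C@@H:1]1CC#N`. Two bonds form, C5-C4 and N7-C1, and a ring of five atoms closes. C4-C1 drops to a single bond. C5-N8 is drawn triple in the reactant and double in the ring, and the formal charges on N8 and N7 are gone from the product. The changed group therefore stands directly on an atom that gains a bond.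

How high is the barrier with each group? Unless something else is named, barriers are counted from the separated molecules and given in electronic energy, in the gas phase, at ωB97M-V/def2-TZVP//B3LYP-D3(BJ)/def2-SVP. In the calculation, going from the cyanomethyl member to the trifluoromethoxy member raises the barrier in electronic energy above the separated molecules at ωB97M-V/def2-TZVP//B3LYP-D3(BJ)/def2-SVP in the gas phase by 2.4 kcal/mol, from 7.2 kcal/mol to 9.6 kcal/mol.

Where on the path does each transition state stand? The bond orders are of Wiberg's kind, in the IAO basis and the charges are IAO charges, at B3LYP-D3(BJ)/def2-SVP. Along the reaction path, the transition state is early in both members.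

The exchanged group stands on C1, the end of the new bond N7-C1. The atom to inspect is therefore C1. What charge does it carry in each member? At this point of the path, the charge on C1 at the transition state of the trifluoromethoxy member, 0.03 e, is more positive than that at the transition state of the cyanomethyl member, -0.15 e.

The other new bond, C5-C4, ends on the carbon with the methyl group. That carbon stands next to the one with the exchanged group. Does the charge on C4 differ as well? The calculation finds that the charge on C4 at the transition state of the cyanomethyl member, -0.13 e, is more positive than that at the transition state of the trifluoromethoxy member, -0.16 e.

What of the atoms of the other reactant, and of the progress of the two new bonds? How evenly do they form? For these quantities, the two members are about the same in the mean share of their change in bond order that the two forming bonds have made, the charge on C5, the charge on N7 and the synchronicity, all at the transition state.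

Where does each member end, once the ring has closed? Between the reactants and the ring, the reaction energy in electronic energy between the separate, relaxed molecules of the two sides at ωB97M-V/def2-TZVP//B3LYP-D3(BJ)/def2-SVP in the gas phase for the cyanomethyl member, -69.1 kcal/mol, is higher than that for the trifluoromethoxy member, -72.4 kcal/mol.

How far does the difference between the barriers hang on the method? With the method of the geometries, the barrier in electronic energy above the separated molecules at B3LYP-D3(BJ)/def2-SVP in the gas phase for the trifluoromethoxy member, 5.0 kcal/mol, is higher than that for the cyanomethyl member, 3.3 kcal/mol.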